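`C/[CH:8]=[CH:2]/[CH-:6][N+:7]#[C:1]CC#N`

At the reactant end of the path the molecule is an open chain, and no bond joins C1 to C8. The reaction, with labels on the reacting atoms, is `C/[CH:8]=[CH:2]/[CH-:6][N+:7]#[C:1]CC#N>>C[C@@H:8]1[CH:2]=[CH:6][N:7]=[C:1]1CC#N`. The step drawn here, read from left to right, is a 1,5-electrocyclisation of a C-vinyl nitrile ylide.

Walk along the reactant from its methyl group. C8 carries that methyl group and is joined by a double bond to C2. C2 is joined by a single bond to C6, which carries the formal negative charge. C6 is bonded to N7, which carries the formal positive charge, and N7 is triply bonded to C1. C1 carries a methylene group, and that methylene group bears the cyano group, which is drawn alike on both sides of the arrow.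

The product is a five-membered ring holding one nitrogen and four carbons, and it carries no formal charges. As drawn, one bond forms, C1-C8, and none breaks. C2-C8 drops to a single bond, C6-C2 rises to a double bond, and C1-N7 drops from a triple to a double bond. C8 is now a stereocentre, bearing the methyl group and a hydrogen.

Energies and bond orders come in from here on. What follows is electronic energy at B3LYP-D3(BJ)/def2-SVP in the gas phase, with each barrier counted from the minimum at the reactant end of the path, wherever nothing else is named. The bond orders are of Wiberg's kind, in the IAO basis. Along the path the bonds change in one stage. At a point on the path, what separates C1 from C8, and what is the energy there? In the calculation, at 25% of the stretch of the path in which the bonds change, the electronic energy at B3LYP-D3(BJ)/def2-SVP in the gas phase is 12.9 kcal/mol above the minimum at the reactant end of the path, with C1-C8 at 2.54 Å (bond order 0.23).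

Where does the transition state lie? 35% of the stretch of the path in which the bonds change lies before the transition state. Measured on C1-C8, at the transition state the forming bond stands at 25% of its change in bond order; under 40% counts as early and over 60% as late, so it is early; the per cent of the stretch measures something else, the place on the way.

How high is the barrier on the way from the open chain to the ring? The calculation gives a barrier of 13.4 kcal/mol in electronic energy above the minimum at the reactant end of the path at B3LYP-D3(BJ)/def2-SVP in the gas phase. Beside it stands a barrier of 10.8 kcal/mol in electronic energy above the minimum at the reactant end of the path at ωB97M-V/def2-TZVP//B3LYP-D3(BJ)/def2-SVP in the gas phase.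

Where on the stretch does C1-C8 reach the midpoint of its change? C1-C8 has made half of its change by 54% of the stretch of the path in which the bonds change.

The bond to look at is C1-C8, which joins the carbon bearing the methyl group to the carbon bearing the methylene group. Here, at 99% of the stretch of the path in which the bonds change, the electronic energy at B3LYP-D3(BJ)/def2-SVP in the gas phase is 17.1 kcal/mol below the minimum at the reactant end of the path, with C1-C8 at 1.64 Å (bond order 0.95). The path goes on beyond the point at 99% of that stretch: the energy there is still 22.2 kcal/mol above the minimum at the product end of the path. The step as a whole has a -39.3 kcal/mol reaction energy in electronic energy between the minima at the two ends of the path at B3LYP-D3(BJ)/def2-SVP in the gas phase. On the same geometries the more reliable ωB97M-V/def2-TZVP gives this step a reaction energy of -48.4 kcal/mol.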